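What does swapping a hydrogen for a methyl group on the end of the diene do to this ring closure with the pyridyl aldehyde?

Let us begin with the drawings. The hydrogen member is `[CH2:7]=[CH:3][CH:8]=[CH2:1].c1cncc(C[CH:2]=[O:4])c1>>c1cncc(C[C@@H:2]2[CH2:7][CH:3]=[CH:8][CH2:1][O:4]2)c1`. The diene runs C7, C3, C8, C1, and the aldehyde `[O:4]=[CH:2]Cc1cccnc1` offers its carbonyl, C2 and O4. Two bonds form, C7-C2 and C1-O4, and the product is a six-membered ring holding O4. In that ring C3-C8 gains double-bond character, and C7-C3, C8-C1 and C2-O4 drop to single bonds. C2 bears a methylene that links it to the pyridine ring, in both members. The methyl member starts from the diene `[CH2:7]=[CH:3]/[CH:8]=[CH:1]/C` and the same aldehyde. Its methyl group stands on C1, an atom that gains a bond, the one to O4.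

What would one guess from these structures alone? The forecaster reasoned that the diene would donate into the carbonyl. It expected positive charge to collect along the diene backbone, with a good share on C1. A methyl group on C1 should stabilise that charge by donation and should raise the occupied frontier level of the diene. The forecaster judged that any penalty from the size of the methyl would be negligible. The forecaster expected the methyl member to have the lower barrier, by a gap of the kind one donor methyl on a terminal carbon would open.

Now for the energies: the level is ωB97M-V/def2-TZVP//B3LYP-D3(BJ)/def2-SVP in the gas phase, the energies are given in electronic energy and a barrier is counted from the separated molecules, unless something else is named. The blind forecast that the methyl member would have the lower barrier holds: the barrier in electronic energy above the separated molecules at ωB97M-V/def2-TZVP//B3LYP-D3(BJ)/def2-SVP in the gas phase for the methyl member, 19.8 kcal/mol, is lower than that for the hydrogen member, 24.1 kcal/mol. On the size of the effect, the blind forecast of 1.5 kcal/mol for the gap by which the methyl member would lie below the other, both barriers taken in electronic energy above the separated molecules at ωB97M-V/def2-TZVP//B3LYP-D3(BJ)/def2-SVP in the gas phase, came out 2.8 kcal/mol too small. Read from one member to the other, the barrier in electronic energy above the separated molecules at ωB97M-V/def2-TZVP//B3LYP-D3(BJ)/def2-SVP in the gas phase of the methyl member lies 4.3 kcal/mol below that of the hydrogen member.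

Next, look at each transition state in turn. In each member the reacting atoms form a ring of six atoms, and the shape is endo. Bond orders are Wiberg bond orders in the IAO basis and charges are IAO charges, at B3LYP-D3(BJ)/def2-SVP. The transition state is central in both members.

The methyl group stands on C1. The next bond to ask about is C1-O4. C1-O4 at the transition state of the methyl member, 2.13 Å, is longer than that bond at the transition state of the hydrogen member, 2.03 Å. Turn then to the opposite end of the diene, where C7 meets the carbonyl carbon. C7-C2 at the transition state of the hydrogen member, 2.04 Å, is longer than that bond at the transition state of the methyl member, 1.97 Å. Within the methyl member, C7-C2 is further along than C1-O4 at the transition state of the methyl member.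

Now the atoms themselves, with C1 and O4 taken as a pair. The charge on C1 at the transition state of the methyl member, 0.03 e, is more positive than that at the transition state of the hydrogen member, -0.13 e, and the charge on O4 at the transition state of the methyl member, -0.49 e, is more negative than that at the transition state of the hydrogen member, -0.44 e. The pair at the other new bond is C7 and C2: the two members are about the same in the charge on C7 and the charge on C2, all at the transition state.

Where does the step end? The reaction energy in electronic energy between the separate, relaxed molecules of the two sides at ωB97M-V/def2-TZVP//B3LYP-D3(BJ)/def2-SVP in the gas phase for the methyl member, -30.4 kcal/mol, is lower than that for the hydrogen member, -29.0 kcal/mol. For comparison, the barrier in electronic energy above the separated molecules at B3LYP-D3(BJ)/def2-SVP in the gas phase for the methyl member, 13.8 kcal/mol, is lower than that for the hydrogen member, 18.6 kcal/mol.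

And which distance at the transition state goes along with the barrier in this pair?

In this pair the lower barrier in electronic energy above the separated molecules at ωB97M-V/def2-TZVP//B3LYP-D3(BJ)/def2-SVP in the gas phase goes with the shorter C7-C2 distance at the transition state.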